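`O=[C:8]([CH:1]=[N+:3]=[N-:4])[CH2:6]C(F)F`

Start at the carbonyl carbon C8 of `O=[C:8]([CH:1]=[N+:3]=[N-:4])[CH2:6]C(F)F`, which has three neighbours: the oxygen, the diazo carbon C1 and the methylene carbon C6. C1 carries one hydrogen and the nitrogen pair N3 and N4, with the plus charge drawn on N3 and the minus charge on N4. C6 carries two hydrogens and a difluoromethyl group. The two fluorines sit on the carbon next to C6, and that carbon also has one hydrogen of its own. No fluorine stands on a reacting atom. The starting material is a small open-chain ketone, four carbons long, with the diazo group at one end of the chain and the two fluorines at the other. There is no ring anywhere in it.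

In this step the molecule comes apart into two products. The C1-N3 bond breaks, and N3 and N4 leave as a nitrogen molecule, `N#N`, with a triple bond between the two atoms. The methylene carbon shifts across from the carbonyl carbon to the neighbouring carbon: the C6-C8 bond breaks and the new C6-C1 bond forms. The C8-C1 bond rises to a double bond.

What remains is the ketene `O=[C:8]=[CH:1][CH2:6]C(F)F`. The oxygen stays on C8, which now has two double bonds, one to the oxygen and one to C1. C1 keeps its hydrogen and now holds C6 where N3 used to be. C6 keeps its two hydrogens and the difluoromethyl group, unchanged. The carbon order along the chain is C1, C8, C6 in the ketone and C8, C1, C6 in the ketene.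

This reaction's class has a card, which rests on 56 reactions of our own computing; each is, as drawn, a Wolff rearrangement, and has a path that joins its two ends; all of them start from a diazoketone in which a primary carbon shifts (Wolff). The level is ωB97M-V/def2-TZVP//B3LYP-D3(BJ)/def2-SVP in the gas phase, the energies are electronic, and a barrier counts from the minimum at the reactant end of the path. On the card the middle eight tenths of the barriers run from 33.0 kcal/mol to 36.1 kcal/mol, around a median of 34.0 kcal/mol. As an estimate for a member left out, the median of the others has a mean absolute error of 1.0 kcal/mol; for 88% of the members it lies within two kcal/mol. Made without this reaction, the estimate is 34.0 kcal/mol. The barrier from the calculation itself is 34.1 kcal/mol. Against the card's middle eight tenths this barrier lies inside the span. The estimate came out 0.1 kcal/mol too low, a miss smaller than the card's mean error of 1.0 kcal/mol. At the saddle point, for C6-C1 the card's middle eight tenths run from 2.20 Å to 2.24 Å, the card's estimate is 2.22 Å, the calculated length 2.19 Å; for C6-C8 the card's middle eight tenths run from 1.59 Å to 1.64 Å, the card's estimate is 1.60 Å, the calculated length 1.60 Å; for C1-N3 the card's middle eight tenths run from 2.11 Å to 2.23 Å, the card's estimate is 2.19 Å, the calculated length 2.25 Å. The saddle point is central, judged by how far the bond changes have come.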